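Start with the groups on the reacting atoms. In `CC[N:8]=[N+:5]=[N-:1]` the ethyl group sits on N8, the central N5 bears the formal positive charge, and the terminal N1 bears the formal negative charge and no substituent. In `COC(=O)CC[C:4]#[CH:3]` the triple bond joins C3, which bears a hydrogen, to C4, from which two methylene groups lead to a methyl ester group.

Two orientations of these partners are open. On the substituted carbon at terminal nitrogen path, `CC[N:8]=[N+:5]=[N-:1].COC(=O)CC[C:4]#[CH:3]>>CC[n:8]1[n:5][n:1][c:4](CCC(=O)OC)[cH:3]1`, N8-C3 and N1-C4 form. On the substituted carbon at substituted nitrogen path, `CC[N:8]=[N+:5]=[N-:1].COC(=O)CC[C:4]#[CH:3]>>CC[n:8]1[n:5][n:1][cH:3][c:4]1CCC(=O)OC`, N8-C4 and N1-C3 form. N5 takes on no new partner in either path. Each product has a five-membered ring of three nitrogen atoms and two carbon atoms. In `CC[n:8]1[n:5][n:1][cH:3][c:4]1CCC(=O)OC` the ethyl-bearing N8 and the chain-bearing C4 are bonded to each other, while in `CC[n:8]1[cH:3][c:4](CCC(=O)OC)[n:1][n:5]1` C3 stands between them.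

The forecaster reasoned that the saturated chain would leave the alkyne neither strongly electron-poor nor strongly electron-rich. The forecaster judged that the ester group was too remote to change the electronic character of C4. The forecaster thought that neither orientation would get a decisive electronic push. The forecaster expected the ethyl group on N8 and the chain on C4 to be forced close together when those two atoms bond, and that approach should raise its saddle point. The forecaster expected that the path joining the substituted carbon to the terminal nitrogen would have the lower barrier.

Unless the sentence names something else, read every energy as electronic energy at ωB97M-V/def2-TZVP on geometries from B3LYP-D3(BJ)/def2-SVP in the gas phase and every barrier as measured from the separated molecules. On the barriers: the blind forecast that the substituted carbon at terminal nitrogen path would have the lower barrier does not hold: the barrier in electronic energy above the separated molecules at ωB97M-V/def2-TZVP//B3LYP-D3(BJ)/def2-SVP in the gas phase on the substituted carbon at substituted nitrogen path, 19.2 kcal/mol, and that on the substituted carbon at terminal nitrogen path, 19.4 kcal/mol, are about the same. Stated as one separation, the barrier in electronic energy above the separated molecules at ωB97M-V/def2-TZVP//B3LYP-D3(BJ)/def2-SVP in the gas phase of the substituted carbon at terminal nitrogen path and that of the substituted carbon at substituted nitrogen path lie 0.2 kcal/mol apart, which counts as about the same. The substituted carbon at substituted nitrogen path and the substituted carbon at terminal nitrogen path lie too close to name a winner.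

The next question concerns what the two saddle points look like. Bond orders are Wiberg bond orders in the IAO basis and charges are IAO charges, at B3LYP-D3(BJ)/def2-SVP. At the transition state of each path the reacting atoms form a ring of five atoms, and the computed order of N8-N5, N5-N1 and C3-C4 goes down between the two ends of each path. The transition state is early in both paths. For the pair of forming bonds on the first orientation, at the transition state of the substituted carbon at terminal nitrogen path, N8-C3 and N1-C4 are about equally far along. The second orientation can be read in the same terms: N1-C3 and N8-C4 are about equally far along at the transition state of the substituted carbon at substituted nitrogen path. The two paths are about the same in the mean share of their change in bond order that the two forming bonds have made, the charge on N1 and the synchronicity, all at the transition state.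

The charges on the atoms that change partners remain to be read. The substituted carbon at terminal nitrogen path shows -0.19 e on N8 at the transition state of the substituted carbon at terminal nitrogen path, -0.21 e on C3 and -0.05 e on C4. The substituted carbon at substituted nitrogen path shows -0.22 e on N8 at the transition state of the substituted carbon at substituted nitrogen path, -0.23 e on C3 and 0.00 e on C4. In both lists C3 is the carbon with the hydrogen and C4 the carbon with the chain, and the nitrogen joining C3 is N8 in one path and N1 in the other. For the ethyl-bearing nitrogen, the charge on N8 at the transition state of the substituted carbon at substituted nitrogen path, -0.22 e, is more negative than that at the transition state of the substituted carbon at terminal nitrogen path, -0.19 e.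

Both paths end in a closed ring, and the two rings differ in the position of the chain relative to the ethyl group. For the overall change between the two sides, the reaction energy in electronic energy between the separate, relaxed molecules of the two sides at ωB97M-V/def2-TZVP//B3LYP-D3(BJ)/def2-SVP in the gas phase on the substituted carbon at substituted nitrogen path, -76.5 kcal/mol, and that on the substituted carbon at terminal nitrogen path, -76.9 kcal/mol, are about the same. A second pair of barrier values stands beside the first: the barrier in electronic energy above the separated molecules at B3LYP-D3(BJ)/def2-SVP in the gas phase on the substituted carbon at substituted nitrogen path, 12.6 kcal/mol, and that on the substituted carbon at terminal nitrogen path, 12.8 kcal/mol, are about the same.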